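In the reactant `COC(=O)C[C:7]#[C:3][CH2:6][O:8][S@@:9](=O)c1ccccc1`, the methylene carbon C6 carries the oxygen O8, and O8 is bonded to S9, a sulfur atom that also bears a phenyl group and a second, doubly bonded oxygen. On its other side, C6 is attached to C3, which is joined by a triple bond to C7. C7 carries a methylene group that leads on to the methyl ester. In the product `COC(=O)C[C:7](=[C:3]=[CH2:6])[S@:9](=O)(c1ccccc1)=[O:8]`, S9 sits on C7, and C7, C3 and C6 form a chain of two cumulated double bonds. As drawn, from left to right, this step is a [2,3] rearrangement of a propargyl sulfinate to an allenyl sulfone. As drawn, C7-S9 forms and C6-O8 breaks. C3-C6 rises to a double bond, O8-S9 rises to a double bond, and C7-C3 drops to a double bond. The reacting atoms C7, C3, C6, O8 and S9 form a ring of five atoms at the transition state.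

The bond orders are of Wiberg's kind, in the IAO basis and the charges are IAO charges, at B3LYP-D3(BJ)/def2-SVP. Does the new carbon-sulfur bond take shape while the carbon-oxygen bond is still largely intact, or the reverse? How far has each come at the saddle point? The optimised saddle point has a single imaginary frequency of 203i cm-1 and lengths of 1.97 Å for C7-S9 and 1.62 Å for C6-O8 at the transition state. The breaking bond starts from C6-O8 measuring 1.43 Å at the reactant end of the path, and the forming bond ends with C7-S9 measuring 1.82 Å at the product end of the path. In bonding terms, the saddle point carries a C7-S9 bond order of 0.57 at the transition state and a C6-O8 bond order of 0.68. C7-S9 has made 78% of its change in bond order, while C6-O8 has made 27% of its change in bond order. On average the two forming and breaking bonds stand at 53% of their change in bond order, and the saddle point is central. Along the path C7-S9 changes before C6-O8, and along the path the bonds change in one stage.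

What motion carries the molecule across the saddle point? Of the stretching of the two forming and breaking bonds in the imaginary mode, C6-O8 makes up 70%.

Where does electron density move as sulfur binds to carbon? The calculation places 1.24 e on S9 at the reactant end of the path, set against 1.65 e on S9 at the transition state. For the carbon partner of the new bond, the pair is -0.02 e on C7 at the reactant end of the path and -0.18 e on C7 at the transition state.

How high is the barrier, and where does the step end? Here, energies are given in electronic energy with zero-point energy at ωB97M-V/def2-TZVP//B3LYP-D3(BJ)/def2-SVP in the gas phase, unless something else is named, and a barrier is counted from the minimum at the reactant end of the path. The climb comes out as a 24.9 kcal/mol barrier at ωB97M-V/def2-TZVP//B3LYP-D3(BJ)/def2-SVP in the gas phase, in electronic energy with zero-point energy, above the minimum at the reactant end of the path. The step closes with a -15.4 kcal/mol reaction energy at ωB97M-V/def2-TZVP//B3LYP-D3(BJ)/def2-SVP in the gas phase, in electronic energy with zero-point energy, between the minima at the two ends of the path.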